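`c1cc([C@H]2C(=CN(C(=O)N2)C)C(N(c2c(ccc(-n3ccccc3=O)[c:1]2)C)C[CH:4]=[CH2:2])=O)ccc1F`

A: The bond to make is C4-C1 in `c1cc([C@H]2C(=CN(C(=O)N2)C)C(N(c2c(ccc(-n3ccccc3=O)[c:1]2)C)C[CH:4]=[CH2:2])=O)ccc1F>>c1cccc(=O)n1-c1[c:1]2[C@H:4](CN(c2c(C)cc1)C(C1=CN(C)C(N[C@H]1c1ccc(cc1)F)=O)=O)[CH2:2]`. No bond breaks as drawn. C2-C4 falls to a single bond, and C2 becomes a methylene carbon bearing the radical.

A: As drawn, the step is a five-membered ring closure by an aryl radical onto an allyl group.

B: What sits around the reacting atoms?

A: C1 is the radical carbon of the benzene ring. One of its ring neighbours carries the pyridone nitrogen, and the other carries the amide nitrogen. A methyl group stands on the next ring carbon beyond the amide nitrogen. The amide nitrogen bears the allyl group through its methylene carbon. C4 is the inner alkene carbon and C2 the terminal one. So the tether from C1 to C4 runs through three atoms: a ring carbon, the nitrogen and the methylene carbon.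

B: Two questions remain open. How close do C4 and C1 come at the saddle point, and how much does C2-C4 stretch there?

A: The optimised transition state has C4-C1 measuring 2.32 Å at the saddle point and a C2-C4 distance of 1.34 Å at the saddle point.

B: What is the alkene bond in the reactant, for comparison?

A: The calculation shows C2-C4 at 1.32 Å at the start of the path.

B: And once the ring is closed?

A: The product shows C4-C1 measuring 1.52 Å at the end of the path and a C2-C4 distance of 1.48 Å at the product end of the path.

B: Now the energies. How high does the barrier lie?

A: On energies, barriers start from the path's first minimum, in gas-phase electronic energy. A neural network potential named OrbMol v2 gave both geometries and energies. The climb to the transition state comes out as a barrier of 2.9 kcal/mol. The barrier rests on one initial conformer.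

B: Where does the step finish?

A: The ring closure comes with a reaction energy of -33.4 kcal/mol, between the path's two minima. The potential approximates ωB97M-V with def2-TZVPD.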